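`[CH2:7]=[N+:9]=[N-:5].CC(C)[C:2](C)=[CH2:4]>>CC(C)[C@@:2]1(C)[N:5]=[N:9][CH2:7][CH2:4]1`

`[CH2:7]=[N+:9]=[N-:5].C[C:2]([N+](=O)[O-])=[CH2:4]>>C[C@@:2]1([N+](=O)[O-])[N:5]=[N:9][CH2:7][CH2:4]1`

One class holds both reactions shown: taken from left to right as drawn, either one is a 1,3-dipolar cycloaddition of a diazo compound to an alkene.

Both reactions start from the same diazo compound, a chain of the methylene carbon C7, then N9, then the end nitrogen N5, and both build the same kind of ring. On the left-hand side stand two separate molecules: that diazo compound and an alkene whose terminal methylene carbon C4 is double-bonded to C2, with a methyl group on C2. On the right-hand side stands one molecule, a five-membered ring of C2, C4, C7, N9 and N5. The new bonds are C7-C4 and N5-C2. C7-N9 drops to a single bond, and so does C4-C2. The formal charges on N9 and N5 are gone. The one changed group is the second substituent on C2: the isopropyl member carries an isopropyl group there, the nitro member a nitro group. On both sides of either reaction, that group sits directly on C2, an atom whose bonds change.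

Which member has the lower, that is the more negative, reaction energy is said only for differences above 1.0 kcal/mol; the four reaction energies are electronic energies, computed at B3LYP-D3(BJ)/def2-SVP; the same structures, those optimised in the gas phase, are used in both media; right-hand side less left-hand side, taken between the separate, relaxed molecules of the two sides: that is either member's reaction energy.

The isopropyl member has a reaction energy of -35.0 kcal/mol in the gas phase, the nitro member one of -33.6 kcal/mol; the two differ by 1.4 kcal/mol, with the isopropyl member the lower.

The isopropyl member's reaction energy in a conductor-like polarizable continuum model of acetonitrile amounts to -36.8 kcal/mol, the nitro member's to -34.1 kcal/mol: a difference of 2.7 kcal/mol, and the isopropyl member lies lower.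

Run the nitro member's reaction forwards and the isopropyl member's backwards, on paper: the energy of that exchange is the nitro member's reaction energy less the isopropyl member's.

Putting the conductor-like model of acetonitrile in place of the gas phase shifts the isopropyl member's reaction energy by -1.8 kcal/mol and the nitro member's by -0.5 kcal/mol; the difference was +1.4 kcal/mol and becomes +2.7 kcal/mol: a change of 1.3 kcal/mol.

For 132 pairs from 150 reactions of the class, 0.6 kcal/mol is the median size of a difference's change, 1.6 kcal/mol that of a reaction energy's shift; in eight pairs out of ten the change is 1.3 kcal/mol or less; a lower member can be named in the gas phase in 92 pairs: in the conductor-like model of acetonitrile the same member is lower in 84, the other in none, and the call is too close in 8; that count includes this pair.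

For a pair of the class that was not counted, no correction is applied: the difference in the gas phase is taken over in the conductor-like model of acetonitrile, and eight times out of ten that misses by 1.3 kcal/mol or less; the ranking is kept in 84 of 92 ranked pairs; single reaction energies are shifted at least twice as much, 1.6 kcal/mol against 0.6 kcal/mol in the median; the 1.3 kcal/mol reflects how the differences scatter, not how accurate the continuum model is.

This pair's own difference changes by 1.3 kcal/mol between the two settings, within the rule's 1.3 kcal/mol; the isopropyl member stays the lower member, in the gas phase and in the conductor-like model of acetonitrile.

How often such an estimate holds was counted on some computed cases of the class; for further cases it may hold less often.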